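The forecaster thought this was a single addition across an alkene, with a hydrogen transfer riding along. Let us put the two molecules on the board and look at what prompted that thought. Partner A is `O[C:2]1([OH:5])O[O:1]1`, which bears O1, C2, O5 and H5, and partner B is `[CH2:4]=[C:9](C)C`, which bears C4 and C9. Partner A holds a ring of three atoms, C2 and two oxygens, and C2 also carries two hydroxyl groups, one of them O5 with H5. Partner B has its double bond between C9 and C4, with two methyl groups on C9 and a methylene end at C4. To reach the drawn product, C4-H5 and C9-O1 form, O5-H5 and C2-O1 break, C2-O5 rises to a double bond and C9-C4 drops to a single bond.

Now let us follow the forecaster's reasoning at the board. The forecaster reasoned that opening the small ring should help the step along. It thought that C9, with its two methyl groups, should carry positive character comfortably. The forecaster judged that moving a hydrogen from oxygen to carbon would still be costly, since an alkene carbon should be a poor proton acceptor. It concluded that a real climb should remain, below that of a simple ene reaction and above that of a mild thermal process.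

The forecaster pictured C9-O1 as shortened from a mere contact and still short of a full bond. It expected C4-H5 to be long, with H5 still nearer to O5. The forecaster reasoned that the energy released should pull the saddle toward the reactants. It thought that the partial hydrogen transfer would pull the other way, and it concluded that the transition state should be central.

We turn to the calculation. The saddle point is a ring of six atoms: C4, C9, O1, C2, O5 and H5. The optimised structure has a single imaginary frequency of 864i cm-1, and the path runs in one stage. What moves in that mode? Of the stretching of the four forming and breaking bonds in the imaginary mode, O5-H5 makes up 52%, and of the stretching of the four forming and breaking bonds in the imaginary mode, C4-H5 makes up 40%.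

Take C4 and H5. The path has a C4-H5 distance of 1.10 Å at the product end of the path and a C4-H5 distance of 1.26 Å at the transition state. The forecast of 1.48 Å for C4-H5 came out 0.22 Å too long.

Next comes the oxygen arriving at C9, with a C9-O1 distance of 1.45 Å at the product end of the path and a C9-O1 distance of 2.22 Å at the transition state. The forecast of 2.05 Å for C9-O1 came out 0.17 Å too short.

On the breaking side, O5 and H5 show an O5-H5 distance of 0.98 Å at the reactant end of the path and an O5-H5 distance of 1.39 Å at the transition state. The forecast that H5 would still be nearer to O5 does not hold: at the transition state it is nearer to C4. The ring bond of partner A shows a C2-O1 distance of 1.38 Å at the reactant end of the path and a C2-O1 distance of 1.58 Å at the transition state.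

Now the electrons in those bonds. Here by bond order is meant the Wiberg bond order in the IAO basis, by charge the IAO charge, at B3LYP-D3(BJ)/def2-SVP. The two forming bonds appear as C4-H5 with a bond order of 0.55 at the transition state and C9-O1 with a bond order of 0.22. The two breaking bonds appear as O5-H5 with a bond order of 0.29 and C2-O1 with a bond order of 0.56. The remaining pair appears as C2-O5 with a bond order of 1.36 and C9-C4 with a bond order of 1.32. Let us place each bond on its own scale. C4-H5 stands at 55% of its change in bond order, and C9-O1 stands at 24% of its change in bond order. O5-H5 stands at 62% of its change in bond order, and C2-O1 stands at 37% of its change in bond order. On average the four forming and breaking bonds stand at 44% of their change in bond order. The blind forecast that the transition state would be central holds: this is a central transition state.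

That leaves the energy. Unless something else is named, an energy here is an electronic energy at ωB97M-V/def2-TZVP on geometries from B3LYP-D3(BJ)/def2-SVP in the gas phase, and a barrier is counted from the complex of the two partners. Which pair of frontier orbitals lies closer? The gap from the HOMO of partner B to the LUMO of partner A at B3LYP-D3(BJ)/def2-SVP, 5.2 eV, is smaller than the gap from the HOMO of partner A to the LUMO of partner B at B3LYP-D3(BJ)/def2-SVP, 8.2 eV. We then ask what each partner does with its charge. Partner B has given up 0.26 e of charge at the transition state, and partner A has taken up 0.26 e of charge at the transition state.

Next we split the climb into distortion and interaction. The 57.4 kcal/mol of electronic energy to distort partner A, the 14.2 kcal/mol of electronic energy to distort partner B and the electronic interaction energy of -51.8 kcal/mol between them add up to the barrier of 19.8 kcal/mol in electronic energy above the separated molecules at B3LYP-D3(BJ)/def2-SVP in the gas phase. For the whole step we have a reaction energy in electronic energy between the minima at the two ends of the path at ωB97M-V/def2-TZVP//B3LYP-D3(BJ)/def2-SVP in the gas phase that comes to -35.3 kcal/mol. For the height of the saddle point, the calculation gives a barrier in electronic energy above the complex of the two partners at ωB97M-V/def2-TZVP//B3LYP-D3(BJ)/def2-SVP in the gas phase that comes to 34.0 kcal/mol. The blind forecast of 27.0 kcal/mol for the barrier in electronic energy above the complex of the two partners at ωB97M-V/def2-TZVP//B3LYP-D3(BJ)/def2-SVP in the gas phase came out 7.0 kcal/mol too low.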